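I set two members side by side to begin: the trifluoromethyl member `C[C:7]#[N+:4][C-:9]([C:6](C)=[O:3])C(F)(F)F` and the tert-butyl member `C[C:7]#[N+:4][C-:9]([C:6](C)=[O:3])C(C)(C)C`. I read the chain. C7 bears a methyl group and is triply bonded to N4. N4 is bonded to C9. C9 is bonded to C6, and C6 bears a methyl group and a double bond to O3. N4 carries a formal plus charge and C9 a formal minus charge. The methyl member `CC#[N+][C-](C)C(C)=O` and the chloro member `CC#[N+][C-](Cl)C(C)=O` have this same chain.

All four do one thing. I write it out for the methyl member: `C[C:7]#[N+:4][C-:9](C)[C:6](C)=[O:3]>>C[c:7]1[n:4][c:9](C)[c:6](C)[o:3]1`. O3 bonds to C7, and C7-O3 forms. That is the one bond drawn as new, and no bond is drawn as broken. The chain has closed on itself. The methyl product is `Cc1nc(C)c(C)o1`. Its ring has five atoms.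

Now the differences. Only the group on C9 changes. C9 lies between N4 and C6. One atom separates it from C7, and one separates it from O3. I sort the members by what is attached to C9. Three attach a carbon: methyl, tert-butyl and trifluoromethyl. That carbon bears three hydrogens, three methyl groups or three fluorines. The chloro member attaches a chlorine.

Two questions, then. How high is the climb to the ring in each member? Which other quantity changes along with it?

I need energies now. What follows is electronic energy at ωB97M-V/def2-TZVP on geometries from B3LYP-D3(BJ)/def2-SVP in the gas phase wherever nothing else is named, with each barrier counted from the reactant at its lowest located minimum. For the ring closure, in rising order of the barrier in electronic energy above the reactant at its lowest located minimum at ωB97M-V/def2-TZVP//B3LYP-D3(BJ)/def2-SVP in the gas phase: the trifluoromethyl member, -0.1 kcal/mol; the methyl member, 1.4 kcal/mol, and the chloro member, 1.6 kcal/mol, about the same; the tert-butyl member, 4.6 kcal/mol. Across the series I note a range of 4.7 kcal/mol between the lowest and the highest value of the barrier in electronic energy above the reactant at its lowest located minimum at ωB97M-V/def2-TZVP//B3LYP-D3(BJ)/def2-SVP in the gas phase in the series. Beside it I put a range of 5.1 kcal/mol between the lowest and the highest value of the barrier in electronic energy above the reactant at its lowest located minimum at B3LYP-D3(BJ)/def2-SVP in the gas phase in the series.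

I take one quantity at a time, starting with the whole step from chain to ring. For these four closures, in rising order of the reaction energy in electronic energy between the separate, relaxed molecules of the two sides at ωB97M-V/def2-TZVP//B3LYP-D3(BJ)/def2-SVP in the gas phase: the methyl member, -52.3 kcal/mol, and the chloro member, -51.3 kcal/mol, about the same; the tert-butyl member, -49.4 kcal/mol; the trifluoromethyl member, -48.1 kcal/mol. Does the reaction energy go along with the barrier here?

Among the four members, in three of the five pairs that differ in both, the lower barrier in electronic energy above the reactant at its lowest located minimum at ωB97M-V/def2-TZVP//B3LYP-D3(BJ)/def2-SVP in the gas phase goes with the higher reaction energy between the separate, relaxed molecules of the two sides, in the other two with the lower: the two do not go one way together.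

Next I go to the ring closure itself. I fix one convention here: the charges are IAO charges and the bond orders are of Wiberg's kind, in the IAO basis, at B3LYP-D3(BJ)/def2-SVP. How far has the closure come at the saddle point? The transition state is early in all four members.

What gap remains between the two closing atoms? I find a C7-O3 distance of 2.44 Å at the transition state of the methyl member and a C7-O3 distance of 2.48 Å at the transition state of the tert-butyl member. Then come a C7-O3 distance of 2.45 Å at the transition state of the chloro member and a C7-O3 distance of 2.55 Å at the transition state of the trifluoromethyl member.

What charge sits on each closing atom? On the carbon I find 0.13 e on C7 at the transition state of the methyl member and 0.13 e on C7 at the transition state of the tert-butyl member. The same atom then carries 0.15 e on C7 at the transition state of the chloro member and 0.22 e on C7 at the transition state of the trifluoromethyl member. On the oxygen I find -0.46 e on O3 at the transition state of the methyl member and -0.47 e on O3 at the transition state of the tert-butyl member. That atom then carries -0.45 e on O3 at the transition state of the chloro member and -0.48 e on O3 at the transition state of the trifluoromethyl member.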